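Two groups catch my eye next to the reacting atoms in `FC(F)[C:8]#[N+:3][S-:2].CS[CH:4]=[CH2:9]>>CS[C@@H:4]1[S:2][N:3]=[C:8](C(F)F)[CH2:9]1`: a difluoromethyl group and a methylthio group. The step drawn here, read from left to right, is a 1,3-dipolar cycloaddition of a nitrile sulfide to an alkene. In the nitrile sulfide the difluoromethyl group sits on C8, C8 is triple-bonded to N3, and N3 carries S2 at the end of the chain; as drawn, N3 has a formal positive charge and S2 a formal negative one. The partner is methyl vinyl sulfide: C4 bears the methylthio group and one hydrogen, and it is double-bonded to C9, a methylene end with two hydrogens. The product is one molecule, a five-membered ring of one sulfur, one nitrogen and three carbons, with no formal charges. Two bonds are new on this side: C8-C9 forms and S2-C4 forms. No link between two atoms is gone outright. C9-C4 drops to a single bond, and C8-N3 is drawn double where it was drawn triple. C4 now bears two sulfurs, S2 and that of the methylthio group, and is drawn with one definite configuration. By reaction energy is meant the difference between the separate, relaxed molecules of the two sides; all energies are electronic energies in the gas phase; one set of geometries, optimised at B3LYP-D3(BJ)/def2-SVP, serves both levels. From M06-2X/def2-TZVP to ωB97M-V/def2-TZVP this step's reaction energy goes from -57.9 kcal/mol to -63.0 kcal/mol: a shift of -5.1 kcal/mol. For this class (792 counted steps), the same change of level shifts the reaction energy by -6.0 kcal/mol in the median, by -6.6 kcal/mol to -5.3 kcal/mol in eight of ten; among those counted, this step lies over that span. On a further step of the class, the reaction energy at ωB97M-V/def2-TZVP is estimated as the one at M06-2X/def2-TZVP less 6.0 kcal/mol, with a margin of 0.7 kcal/mol, that span's farthest reach from its median; such a margin covers the move from one level to the other and says nothing of the error left at the second. Worked on this step, -57.9 kcal/mol less 6.0 kcal/mol makes -63.9 kcal/mol; the calculation at ωB97M-V/def2-TZVP has -63.0 kcal/mol; the two values lie 0.9 kcal/mol apart, outside the margin.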